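Which bonds have to be made and broken, and between which labelled atoms, when the left-hand structure here becomes the right-hand one: `Fc1ccccc1[C@@H:3]1[CH:6]=[CH:2][O:7]1>>Fc1ccccc1/[CH:3]=[CH:6]/[CH:2]=[O:7]`?

As drawn, from left to right, this step is a four-electron ring opening of a 2H-oxete.

Let us take the bonds one at a time, reading from the left-hand structure. O7-C3 breaks. O7-C2 rises to a double bond. C6-C3 rises to a double bond. C2-C6 drops to a single bond. So four bonds are on the list, and just one of them is lost outright; the other three remain as links between the same atoms and differ in order. The chain C3, C6, C2, O7 is connected in both structures.

Now look at what sits on those atoms in the reactant. It has a four-membered ring made of C3, C6, C2 and O7. C3 is the saturated ring carbon: it bears one hydrogen and the fluorophenyl group, is bonded to O7 and C6, and is drawn as a stereocentre. C6 and C2 share the double bond of the ring, and each bears one hydrogen. O7 is the ring oxygen, bonded to C3 and C2. The fluorine stands on the benzene ring, at the position next to the carbon bonded to C3. That benzene ring carries none of the labelled atoms, and its bonds are absent from the list of changes.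

The product is an open chain, and what is new in it is an aldehyde group at C2, with O7 as its carbonyl oxygen, and a trans double bond at C3, which bears the fluorophenyl group and one hydrogen.

B3LYP-D3(BJ)/def2-SVP, gas phase, for energies, geometries and harmonic frequencies alike; in this class one molecule passes through the saddle point, and both barriers count from the reactant at its lowest located minimum.

Zero-point energy is what a molecule's vibrations keep at absolute zero; a barrier takes in its change from starting point to saddle point.

19.1 kcal/mol in electronic energy, 17.9 kcal/mol with zero-point energy: a correction of -1.2 kcal/mol.

212 reactions counted for the class: a median correction of -1.8 kcal/mol, four in five between -2.0 kcal/mol and -1.3 kcal/mol.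

A margin of 0.5 kcal/mol around the electronic barrier less 1.8 kcal/mol took in at least four in five of these reactions: keep it for a further reaction.

19.1 kcal/mol less 1.8 kcal/mol leaves 17.3 kcal/mol; computed: 17.9 kcal/mol; the gap, 0.6 kcal/mol, lies outside the margin.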